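Bonds to make in `COC(=O)[N-:2]/[N+:5](C)=[N:4]/C.C[Se][CH:1]=[CH2:9]>>COC(=O)[N:2]1[N:5](C)[N:4](C)[C@@H:1]([Se]C)[CH2:9]1`: N4-C1 forms and N2-C9 forms. N4-N5 drops to a single bond, and C1-C9 drops to a single bond. The step drawn here, read from left to right, is a 1,3-dipolar cycloaddition of an azimine to an alkene.

Reading the structures: the chain of three nitrogens runs from N2 through N5 to N4. N2 carries the negative formal charge and the ester group, N5 carries the positive formal charge and a methyl group, and N4 carries the other methyl group. On the alkene, C1 bears the methylseleno group and C9 is the methylene end. The product is a five-membered ring. The saddle point between the two ends has the endo shape, with methylseleno as the reference group.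

How high is the barrier at that saddle point? And what becomes of that number when the kind of energy, the level or the medium is changed?

Convention for these notes: energies are given in electronic energy at ωB97M-V/def2-TZVP//B3LYP-D3(BJ)/def2-SVP in the gas phase, unless something else is named, and a barrier is counted from the separated molecules. The calculation places the saddle point at a barrier of 12.9 kcal/mol in electronic energy above the separated molecules at ωB97M-V/def2-TZVP//B3LYP-D3(BJ)/def2-SVP in the gas phase.

Now the kinds of energy, one at a time. The first stop is a barrier of 14.2 kcal/mol in electronic energy with zero-point energy above the separated molecules at ωB97M-V/def2-TZVP//B3LYP-D3(BJ)/def2-SVP in the gas phase. Then comes a barrier of 13.7 kcal/mol in enthalpy above the separated molecules at ωB97M-V/def2-TZVP//B3LYP-D3(BJ)/def2-SVP in the gas phase. The next stop is a barrier of 27.4 kcal/mol in free energy (harmonic, 1 atm) above the separated molecules at ωB97M-V/def2-TZVP//B3LYP-D3(BJ)/def2-SVP in the gas phase.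

Note to self on low modes after Grimme: each vibration's entropy lies between that of a harmonic oscillator and that of a free rotor, and the softer the vibration, the closer to the rotor, while zero-point energy and enthalpy stay harmonic.

That treatment brings a barrier of 28.0 kcal/mol in free energy (low modes after Grimme, 1 atm) above the separated molecules at ωB97M-V/def2-TZVP//B3LYP-D3(BJ)/def2-SVP in the gas phase. Switching the standard state gives a barrier of 25.5 kcal/mol in free energy (harmonic, 1 M) above the separated molecules at ωB97M-V/def2-TZVP//B3LYP-D3(BJ)/def2-SVP in the gas phase. With both switches thrown, the saddle point stands at a barrier of 26.1 kcal/mol in free energy (low modes after Grimme, 1 M) above the separated molecules at ωB97M-V/def2-TZVP//B3LYP-D3(BJ)/def2-SVP in the gas phase.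

What do other levels make of the same geometries? With the saddle point and the minima on both sides kept as optimised at B3LYP-D3(BJ)/def2-SVP, the barrier in electronic energy above the separated molecules in the gas phase comes to 5.3 kcal/mol at B3LYP-D3(BJ)/def2-SVP, 15.5 kcal/mol at B3LYP/6-31G(d), 13.5 kcal/mol at M06-2X/def2-TZVP, 9.6 kcal/mol at PBE0-D3(BJ)/def2-TZVP and 12.9 kcal/mol at ωB97M-V/def2-TZVP.

Now the gaps, one by one: set against B3LYP-D3(BJ)/def2-SVP, B3LYP/6-31G(d)//B3LYP-D3(BJ)/def2-SVP raises the barrier, counted from the separated molecules, by 10.2 kcal/mol, both in electronic energy in the gas phase. Next, set against B3LYP-D3(BJ)/def2-SVP, M06-2X/def2-TZVP//B3LYP-D3(BJ)/def2-SVP raises the barrier, counted from the separated molecules, by 8.2 kcal/mol, both in electronic energy in the gas phase. Also, set against B3LYP-D3(BJ)/def2-SVP, PBE0-D3(BJ)/def2-TZVP//B3LYP-D3(BJ)/def2-SVP raises the barrier, counted from the separated molecules, by 4.3 kcal/mol, both in electronic energy in the gas phase.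

What does a continuum around the molecules do to the barrier? Here, going from the gas phase to a conductor-like polarizable continuum model of toluene at B3LYP-D3(BJ)/def2-SVP, in electronic energy, raises the barrier, counted from the separated molecules, by 3.2 kcal/mol. In the second case, going from the gas phase to the SMD (solvation model based on density) continuum model of toluene at B3LYP-D3(BJ)/def2-SVP, in electronic energy, raises the barrier, counted from the separated molecules, by 1.5 kcal/mol. In the third, going from the gas phase to a conductor-like polarizable continuum model of acetonitrile at B3LYP-D3(BJ)/def2-SVP, in electronic energy, raises the barrier, counted from the separated molecules, by 6.0 kcal/mol. In the fourth, going from the gas phase to the SMD (solvation model based on density) continuum model of acetonitrile at B3LYP-D3(BJ)/def2-SVP, in electronic energy, raises the barrier, counted from the separated molecules, by 4.7 kcal/mol.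

Where does the step lead? The path has a reaction energy in electronic energy between the minima at the two ends of the path at ωB97M-V/def2-TZVP//B3LYP-D3(BJ)/def2-SVP in the gas phase that comes to -32.7 kcal/mol. It also has a reaction energy in electronic energy between the minima at the two ends of the path at B3LYP-D3(BJ)/def2-SVP in the gas phase that comes to -29.3 kcal/mol.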